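`FC(F)(F)/[CH:4]=[CH:1]/CCC/[CH:8]=[C:2](\Cl)[CH:5]=[CH2:9]`

A: C9-C4 and C8-C1 are the bonds to make in `FC(F)(F)/[CH:4]=[CH:1]/CCC/[CH:8]=[C:2](\Cl)[CH:5]=[CH2:9]>>FC(F)(F)[C@@H:4]1[CH2:9][CH:5]=[C:2](Cl)[C@@H:8]2CCC[C@H:1]21`. C9-C4 forms. C8-C1 forms. C4-C1 drops to a single bond. C9-C5 and C2-C8 each drop to a single bond as well. C5-C2 rises to a double bond.

B: And the skeleton that results?

A: The product carries a six-membered ring fused to a five-membered ring. The trifluoromethyl group stays on C4 and the chlorine on C2. As drawn, from left to right, this step is an intramolecular Diels-Alder reaction.

B: What is open, then? How high does the saddle point stand? What happens to that height when the kind of energy changes? And from which minimum is it counted?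

A: The ring fusion at the saddle point is trans. For the height, we need a convention: the level is ωB97M-V/def2-TZVP//B3LYP-D3(BJ)/def2-SVP in the gas phase, the energies are given in electronic energy and a barrier is counted from the reactant at its lowest located minimum, unless something else is named. On that footing, the climb to the saddle point is a barrier of 26.5 kcal/mol in electronic energy above the reactant at its lowest located minimum at ωB97M-V/def2-TZVP//B3LYP-D3(BJ)/def2-SVP in the gas phase.

B: That is the bare electronic energy. What does the zero-point term make of it?

A: The step then shows a barrier of 27.0 kcal/mol in electronic energy with zero-point energy above the reactant at its lowest located minimum at ωB97M-V/def2-TZVP//B3LYP-D3(BJ)/def2-SVP in the gas phase.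

B: Enthalpy?

A: Here the saddle point stands at a barrier of 25.8 kcal/mol in enthalpy above the reactant at its lowest located minimum at ωB97M-V/def2-TZVP//B3LYP-D3(BJ)/def2-SVP in the gas phase.

B: What comes next, and what exactly is that quantity?

A: The free energy of activation is the difference in Gibbs free energy between the transition state and the starting minimum. The harmonic count gives a barrier of 29.8 kcal/mol in free energy (harmonic, 1 atm) above the reactant at its lowest located minimum at ωB97M-V/def2-TZVP//B3LYP-D3(BJ)/def2-SVP in the gas phase. For the geometry method alone, at B3LYP-D3(BJ)/def2-SVP in the gas phase, free energy (harmonic, 1 atm) in place of electronic energy raises the barrier, counted from the reactant at its lowest located minimum, by 3.3 kcal/mol.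

B: And the low modes?

A: Treated after Grimme, they give a barrier of 28.6 kcal/mol in free energy (low modes after Grimme, 1 atm) above the reactant at its lowest located minimum at ωB97M-V/def2-TZVP//B3LYP-D3(BJ)/def2-SVP in the gas phase.

B: What about the standard state?

A: Moving to the molar standard state, the harmonic count shows a barrier of 29.8 kcal/mol in free energy (harmonic, 1 M) above the reactant at its lowest located minimum at ωB97M-V/def2-TZVP//B3LYP-D3(BJ)/def2-SVP in the gas phase. The Grimme treatment there shows a barrier of 28.6 kcal/mol in free energy (low modes after Grimme, 1 M) above the reactant at its lowest located minimum at ωB97M-V/def2-TZVP//B3LYP-D3(BJ)/def2-SVP in the gas phase.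

B: Where else can the count start?

A: The minimum at the reactant end of the path is a starting point of its own. Counted from it, the step has a barrier of 24.4 kcal/mol in electronic energy above the minimum at the reactant end of the path at ωB97M-V/def2-TZVP//B3LYP-D3(BJ)/def2-SVP in the gas phase.

B: And where does the step lead?

A: The step has a reaction energy that comes to -36.3 kcal/mol in electronic energy between the minima at the two ends of the path at B3LYP-D3(BJ)/def2-SVP in the gas phase. The path also shows a reaction energy that comes to -40.6 kcal/mol in electronic energy between the minima at the two ends of the path at ωB97M-V/def2-TZVP//B3LYP-D3(BJ)/def2-SVP in the gas phase.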